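In `CC(=O)[N-:4]/[N+:7](C)=[N:5]/C.CO/[CH:8]=[CH:9]/C>>CO[C@H:8]1[N:5](C)[N:7](C)[N:4](C(C)=O)[C@@H:9]1C` the bonds to be made are N5-C8 and N4-C9, while N5-N7 and C8-C9 each drop to a single bond. As drawn, from left to right, this step is a 1,3-dipolar cycloaddition of an azimine to an alkene. The azimine is an open chain of three nitrogen atoms, N4, N7 and N5, and it carries two formal charges as drawn: a minus on N4 and a plus on the middle atom, N7. N4 bears the acetyl group, bonded through its carbonyl carbon, and has no hydrogen. N7 bears a methyl group and is doubly bonded to N5, which bears a methyl group of its own. The two ends of the chain, N4 and N5, are the nitrogen atoms that take up the new bonds, and N7 takes up none. The alkene has a double bond between C8 and C9, and each of these carbons bears one hydrogen. C8 also bears a methoxy group, bonded through oxygen, and C9 bears a methyl group. As drawn, the methoxy and methyl groups stand trans across the double bond. N5 bonds to C8, the carbon with the oxygen on it, and N4 bonds to C9, the carbon with the methyl group on it. What is new in the product is a saturated five-membered ring of three nitrogen atoms and two carbon atoms, and the formal charges of the azimine are gone from it. C8 and C9 are now ring carbons and stereocentres, each drawn with a defined configuration. Both barriers are electronic energies in the gas phase, counted from the separated molecules, on geometries from B3LYP-D3(BJ)/def2-SVP. The transition state computed for this step is the exo one; the endo one lies lower in energy. Endo and exo go by the alkene's methyl group here, and not by its ether group. This step's barrier reads 9.1 kcal/mol at B3LYP-D3(BJ)/def2-SVP and 16.6 kcal/mol at ωB97M-V/def2-TZVP, a move by +7.5 kcal/mol. Its class, 154 steps computed alike, has a median of +7.6 kcal/mol for that change, with eight of ten from +5.4 kcal/mol to +9.5 kcal/mol: this step lies inside that span. What to allow for on a next step of this class computed alike: 2.2 kcal/mol around the barrier at B3LYP-D3(BJ)/def2-SVP with the class's median added, as in eight of ten or more of these steps. Tried on this step: 16.7 kcal/mol expected, 16.6 kcal/mol found at ωB97M-V/def2-TZVP: off by 0.1 kcal/mol, inside the allowance.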